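`CC(=O)[C:9]([C:10](C)=[O:5])=[C:3]=[O:1].FC(F)(F)[CH:4]=[O:2]>>CC(=O)[C:9]1=[C:10](C)[O:5][C@H:4](C(F)(F)F)[O:2][C:3]1=[O:1]`

`CC(=O)[C:9]([C:10](C)=[O:5])=[C:3]=[O:1].[CH2:4]=[O:2]>>CC(=O)[C:9]1=[C:10](C)[O:5][CH2:4][O:2][C:3]1=[O:1]`

Taken from left to right as drawn, the one reaction is a [4+2] cycloaddition of an alpha-oxoketene with a carbonyl compound to a 1,3-dioxin-4-one and so is the other.

Note to self: the trifluoromethyl member and the hydrogen member share one left-hand molecule, the alpha-oxoketene `CC(=O)[C:9](=[C:3]=[O:1])[C:10](C)=[O:5]`. Its central carbon C9 bears an acetyl group and is double-bonded to the ketene carbon C3, which carries O1. C9 is also single-bonded to C10, the carbonyl carbon of a second acetyl group, with O5 as its oxygen. The other left-hand molecule is an aldehyde with carbonyl carbon C4 and oxygen O2: `O=CC(F)(F)F` in the trifluoromethyl member, `C=O` in the hydrogen member.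

The right-hand side is one molecule each: `CC(=O)[C:9]1=[C:10](C)[O:5][C@H:4](C(F)(F)F)[O:2][C:3]1=[O:1]` for the trifluoromethyl member, `CC(=O)[C:9]1=[C:10](C)[O:5][CH2:4][O:2][C:3]1=[O:1]` for the hydrogen member. Each has a six-membered ring, running C9, C10, O5, C4, O2, C3. Two bonds are new: O5-C4 forms and C3-O2 forms. No bond breaks as drawn: every bonded pair on the left-hand side is still bonded on the right-hand side. O5-C10, C9-C3 and C4-O2 each drop to a single bond, and C10-C9 rises to a double bond.

The one changed group stands on C4: the trifluoromethyl group in the trifluoromethyl member, a hydrogen atom in the hydrogen member. On the left-hand side it is bonded to the carbonyl carbon C4; on the right-hand side it is bonded to the ring carbon C4, between O5 and O2. So on both sides it stands directly on an atom whose bonds change.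

Structures are not part of the comparison: reactants and products are the gas-phase ones in both media; which member has the lower, that is the more negative, reaction energy is said only for differences above 1.0 kcal/mol; one definition serves both members: right-hand side less left-hand side, taken between the separate, relaxed molecules of the two sides; neither the kind of energy nor the level changes: each number is an electronic reaction energy at B3LYP-D3(BJ)/def2-SVP.

In the gas phase the trifluoromethyl member shows a reaction energy of -34.4 kcal/mol, the hydrogen member one of -35.9 kcal/mol, so that the hydrogen member lies 1.5 kcal/mol lower.

In a conductor-like polarizable continuum model of toluene the reaction energy of the trifluoromethyl member is -33.1 kcal/mol and that of the hydrogen member -35.0 kcal/mol; the hydrogen member's reaction energy is the lower of the two, by 1.9 kcal/mol.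

The difference, the hydrogen member's reaction energy less the trifluoromethyl member's, is what a formal exchange would cost or give: the hydrogen member's reaction forwards together with the trifluoromethyl member's backwards.

The trifluoromethyl member's reaction energy shifts by +1.3 kcal/mol between the gas phase and the conductor-like model of toluene; the hydrogen member's shifts by +0.9 kcal/mol: the difference goes from -1.5 kcal/mol to -1.9 kcal/mol, a change of 0.4 kcal/mol.

From 468 reactions of this class 824 pairs were formed and counted: signs aside, the median is 0.9 kcal/mol for a reaction energy's shift and 0.3 kcal/mol for a difference's change, and 0.6 kcal/mol bounds the change in eight pairs out of ten; ranking is possible in the gas phase for 551 pairs: in the conductor-like model of toluene the ranking comes out the same in 524, opposite in none, too close to call in 27; that count includes this pair.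

For a pair of the class that was not counted, no correction is applied: the difference in the gas phase is taken over in the conductor-like model of toluene, and eight times out of ten that misses by 0.6 kcal/mol or less; in 524 of the 551 ranked pairs the lower member stays the same; one reaction energy alone shifts by 0.9 kcal/mol in the median, at least double the 0.3 kcal/mol of a difference; what is measured is the change of medium, not the error of the continuum model.

This pair: a change of 0.4 kcal/mol in the difference, within the 0.6 kcal/mol that covers eight pairs in ten; and the hydrogen member keeps the lower reaction energy from the gas phase to the conductor-like model of toluene.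

How often such an estimate holds was counted on some computed cases of the class; for further cases it may hold less often.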